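`C[N:5]1[C:1](=[O:8])[C:7](=[O:3])[CH:2]=[C:10]1Br`

A methyl group on N5 and a bromine on C10 are what a chemist picks out in this reaction: `C[N:5]1[C:1](=[O:8])[C:7](=[O:3])[CH:2]=[C:10]1Br>>C/[N:5]=[C:10](\Br)[CH:2]=[C:7]=[O:3].[C-:1]#[O+:8]`. As drawn, from left to right, this step is a loss of carbon monoxide from a pyrrole-2,3-dione to an imidoylketene.

Take the reactant around its ring, which has five members: N5, C1, C7, C2 and C10. N5 carries the methyl group and is bonded to two ring carbons, C1 and C10. C1 is an amide carbonyl carbon with O8 on it. C7, bonded directly to C1, is a ketone carbon bearing O3, so the two carbonyl groups stand on neighbouring ring atoms. C2 carries the one hydrogen on the ring and is joined by a double bond to C10, and C10 holds the bromine and closes the ring back onto N5.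

Now the bonds. C1 leaves the ring with O8 still attached, so two bonds break: N5-C1 and C1-C7. These are the two single bonds that hold C1 in the ring. The piece that departs is carbon monoxide, and C1-O8 rises to a triple bond. In the remaining atoms, N5-C10 rises to a double bond, C2-C10 drops to a single bond, and C7-C2 rises to a double bond.

What is new in the organic product is an open chain in place of the ring, with an imine at N5 and C10, the bromine still on C10, and a ketene end at C7, which now has double bonds on both sides, to C2 and to O3.

Gas phase, electronic energies, barriers from the reactant at its lowest located minimum; the geometries come from B3LYP-D3(BJ)/def2-SVP. The barrier of this step: 37.5 kcal/mol at B3LYP-D3(BJ)/def2-SVP; 32.9 kcal/mol at B3LYP-D3(BJ)/def2-TZVP; the move, -4.6 kcal/mol. Eight of ten of the 176 steps of its class computed alike show a move between -5.6 kcal/mol and -4.4 kcal/mol, with a median of -5.0 kcal/mol: this step lies inside that span. A next step of this class computed alike: its barrier at B3LYP-D3(BJ)/def2-SVP plus the class's median, give or take 0.6 kcal/mol, is what to expect at B3LYP-D3(BJ)/def2-TZVP: it held in eight of ten or more of these steps. For this step too the sum came within the allowance: 32.5 kcal/mol, 0.4 kcal/mol from its barrier at B3LYP-D3(BJ)/def2-TZVP; with nothing added the two barriers lie 4.6 kcal/mol apart; this step is itself among the 176 steps counted.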